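The ring in which the bonds change stands on the left of this reaction: `[H]/N=[C:9]1/[O:3][CH2:2][CH2:1]1>>[CH2:2]=[CH2:1].N=[C:9]=[O:3]`. A carbon-carbon bond breaks, a carbon-oxygen bond breaks, a carbon-carbon single bond becomes a double bond and a carbon-oxygen single bond becomes a double bond: this step and the other members of its class, steps that start from one molecule, taken from two public data sets and computed anew, share this pattern of bonds. For the class it counts which bonds change and which of them share an atom, nothing else in the molecule; no member has more than 9 non-hydrogen atoms. The starting molecule, `[H]/N=[C:9]1/[O:3][CH2:2][CH2:1]1`, is an oxetane ring with an imine at C9, and the ring has four atoms. O3 is joined to C2 and to C9, and C1 is joined to C2 and to C9. C1 and C2 are the two methylene carbons of the ring, each bearing two hydrogens. C9 bears no hydrogen; it holds the imine nitrogen outside the ring through a double bond, and that nitrogen bears one hydrogen. No atom carries a formal charge as drawn. C1-C9 breaks and C2-O3 breaks, and these two bonds share no atom. C2-C1 rises to a double bond and C9-O3 rises to a double bond. At the saddle point the reacting atoms C1, C2, O3 and C9 form a ring of four atoms. One molecule gives two. In ethene, `[CH2:2]=[CH2:1]`, C1 and C2 each have the other as their sole carbon neighbour. In isocyanic acid, `N=[C:9]=[O:3]`, C9 stands between the nitrogen and O3 with a double bond to each, and O3 is a terminal atom. Measured from the minimum at the reactant end of the path, the two barriers share one level, B3LYP-D3(BJ)/def2-SVP, which also gave geometries and harmonic frequencies; the gas counts as ideal, 1 atm, 298.15 K; in this class one molecule passes through the saddle point. A free energy of activation holds more than the electronic barrier: the changes in zero-point energy and thermal enthalpy, and the entropy change times minus the temperature. In free energy the barrier of this step reads 44.4 kcal/mol, in electronic energy 48.9 kcal/mol: they differ by the correction, -4.5 kcal/mol. By itself the entropy term is -1.2 kcal/mol: on one molecule's way to the saddle point, translation and nearly all rotation stay as they were. -3.5 kcal/mol is the median correction over 90 of the class's steps, and -4.6 kcal/mol to -2.7 kcal/mol holds four in five of them; the step told here lies inside that range. With 3.5 kcal/mol taken off, the electronic barrier met the barrier in free energy within 1.1 kcal/mol in at least four of five counted steps; the same serves for a further step of the class. Applied here the rule yields 45.4 kcal/mol, the calculation 44.4 kcal/mol; that leaves 1.0 kcal/mol, which is inside the margin.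

How often such an estimate holds was counted on some computed cases of the class; for further cases it may hold less often.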